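Two reactions are compared here, and they differ in one group. The methyl member is drawn as `C[C:8]([CH:7]=[CH2:5])=[CH2:1].O=C1C=CC(=O)[CH:4]=[C:3]1Br>>C[C:8]1=[CH:7][CH2:5][C@@H:4]2C(=O)C=CC(=O)[C@:3]2(Br)[CH2:1]1`, and the chloro member as `Cl[C:8]([CH:7]=[CH2:5])=[CH2:1].O=C1C=CC(=O)[CH:4]=[C:3]1Br>>O=C1C=CC(=O)[C@H:4]2[CH2:5][CH:7]=[C:8](Cl)[CH2:1][C@@:3]12Br`. In the quinone partner, C3 carries the bromine and C4 a hydrogen, and each of these two carbons is bonded to a carbonyl carbon of the ring. In the diene, C1 and C5 are the methylene ends, while C7 and C8 are the inner carbons. The bonds C5-C4 and C1-C3 form, and a new ring of six atoms closes. C7-C8 rises to a double bond, while C5-C7, C8-C1 and C4-C3 drop to single bonds. The one change sits on C8, which gains no new bond itself and stands next to C1, an atom that does.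

The forecaster pictured a diene attacking an electron-poor quinone double bond. A methyl group on C8 should raise the highest occupied orbital of the diene and narrow its gap to the empty orbital of the quinone. Chlorine should pull density from the diene by induction. The forecaster judged that this pull would outweigh the donation from its lone pairs. The forecaster concluded that the chloro diene would be the less reactive of the two. It expected the methyl member to have the lower barrier by an electronic margin.

The level here is ωB97M-V/def2-TZVP//B3LYP-D3(BJ)/def2-SVP in the gas phase and the kind of energy electronic energy, save where another is named; a barrier is measured from the separated molecules. The members are compared by their exo transition states, and the endo ones are left out. The blind forecast that the methyl member would have the lower barrier holds: the barrier in electronic energy above the separated molecules at ωB97M-V/def2-TZVP//B3LYP-D3(BJ)/def2-SVP in the gas phase for the chloro member, 18.0 kcal/mol, is higher than that for the methyl member, 16.5 kcal/mol. The barrier in electronic energy above the separated molecules at ωB97M-V/def2-TZVP//B3LYP-D3(BJ)/def2-SVP in the gas phase of the chloro member lies 1.5 kcal/mol above that of the methyl member. As for the margin, the blind forecast of 2.0 kcal/mol for the gap by which the methyl member would lie below the other, both barriers taken in electronic energy above the separated molecules at ωB97M-V/def2-TZVP//B3LYP-D3(BJ)/def2-SVP in the gas phase, came out 0.5 kcal/mol too large, which counts as a hit.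

Now the transition states. The change stands on C8, beside C1. The bond to ask about next is C1-C3, and its companion is C5-C4. C5-C4 at the transition state of the methyl member, 2.18 Å, is shorter than C1-C3, 2.32 Å, and C1-C3 at the transition state of the chloro member, 2.31 Å, is longer than C5-C4, 2.19 Å. Charges are IAO charges and bond orders are Wiberg bond orders in the IAO basis, at B3LYP-D3(BJ)/def2-SVP. The two members are about the same in the C5-C4 distance, the C1-C3 distance, the charge on C5, the charge on C1, the charge on C4 and the charge on C3, all at the transition state. On the position along the path, the transition state is early in both members.

Where the step ends, the reaction energy in electronic energy between the separate, relaxed molecules of the two sides at ωB97M-V/def2-TZVP//B3LYP-D3(BJ)/def2-SVP in the gas phase for the methyl member, -47.8 kcal/mol, and that for the chloro member, -46.9 kcal/mol, are about the same. Finally, the barrier in electronic energy above the separated molecules at B3LYP-D3(BJ)/def2-SVP in the gas phase for the methyl member, 10.1 kcal/mol, is lower than that for the chloro member, 11.6 kcal/mol.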